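`C[C:2](C)([C:6]#[CH:8])[O:1][S@@:4](=O)C(F)(F)F`

Two methyl groups sit on C2 in `C[C:2](C)([C:6]#[CH:8])[O:1][S@@:4](=O)C(F)(F)F`, and C2 also carries O1 and the alkyne carbon C6, whose triple bond runs to the terminal C8, a carbon with one hydrogen. O1 leads on to S4, which bears an oxo oxygen and a trifluoromethyl group. The other side of the step is `C[C:2](C)=[C:6]=[CH:8][S@:4](=O)(C(F)(F)F)=[O:1]`, again one molecule, built from the same atoms.

As drawn, from left to right, this step is a [2,3] rearrangement of a propargyl sulfinate to an allenyl sulfone.

Which bonds are new on the product side, and which are gone? C8-S4 forms, joining the terminal carbon of the alkyne to sulfur. C2-O1 breaks, and C2 then holds no oxygen at all.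

What happens to the bonds between those two sites? C6-C2 rises to a double bond. C8-C6, a triple bond on the reactant side, is drawn as a double bond on the product side, which puts C6 in the middle of the allene chain. O1-S4 rises to a double bond.

What does sulfur carry on the product side? S4 has three neighbours in the reactant and four in the product: C8, the trifluoromethyl group and two oxo oxygens, O1 among them.

The comparison is of electronic energies in the gas phase; both levels are run on one set of geometries, from B3LYP-D3(BJ)/def2-SVP; by reaction energy is meant the difference between the reactant and the product, each at its lowest located minimum. This step's reaction energy reads -10.1 kcal/mol at M06-2X/def2-TZVP and -12.1 kcal/mol at ωB97M-V/def2-TZVP, a shift of -2.0 kcal/mol. Among the 78 steps counted for this class, the shift has a median of -3.1 kcal/mol, eight of ten from -3.6 kcal/mol to -2.5 kcal/mol; this step is among those counted and lies over that span. As to a further step of the class, take 3.1 kcal/mol off the value at M06-2X/def2-TZVP, and the result estimates that step's reaction energy at ωB97M-V/def2-TZVP, with a margin of 0.6 kcal/mol (how far that span reaches from its median); the margin tells how well the one level can stand in for the other in this class, not how accurate either is. Worked on this step, -10.1 kcal/mol less 3.1 kcal/mol makes -13.2 kcal/mol; the calculation at ωB97M-V/def2-TZVP has -12.1 kcal/mol; the difference, 1.1 kcal/mol, is outside the margin.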